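`O=c1o[cH:9][cH:7][cH:6][cH:2]1.Brc1ccc([CH:5]=[CH2:3])cc1`

Take the bonds to be made and broken among the labelled atoms C2, C3, C5, C6, C7 and C9 in `O=c1o[cH:9][cH:7][cH:6][cH:2]1.Brc1ccc([CH:5]=[CH2:3])cc1>>O=C1O[C@@H:9]2[CH:7]=[CH:6][C@H:2]1[C@@H:5](c1ccc(Br)cc1)[CH2:3]2`. The step drawn here, read from left to right, is a Diels-Alder reaction of a 2-pyrone with an alkene. What is the pyrone here? It is a six-membered ring of a carbonyl carbon, the ring oxygen, then C9, C7, C6 and C2 in turn, with C2 bonded to the carbonyl carbon and C9 to the ring oxygen. Each of these four labelled carbons carries one hydrogen. And the alkene? You have a benzene ring with bromine para to a vinyl group: C5 is the vinyl carbon on that ring and carries one hydrogen, and C3 is the methylene end. Which bonds form? Two, C2-C5 and C9-C3. Does anything break? In the drawing no bond is lost outright. C5-C3 drops to a single bond, C2-C6 and C7-C9 each drop to a single bond, and C6-C7 rises to a double bond. What is new in the product? You now have a six-membered carbocycle of C2, C5, C3, C9, C7 and C6, with the carbonyl carbon and the ring oxygen spanning C2 and C9 as a lactone bridge. C2 and C9 are bridgeheads, each with one hydrogen; C5 carries the bromophenyl ring and one hydrogen, and C3 carries two hydrogens. Geometries from B3LYP-D3(BJ)/def2-SVP; on them electronic energies in the gas phase, barriers from the separated molecules. From M06-2X/def2-TZVP to ωB97M-V/def2-TZVP this step's barrier goes from 18.0 kcal/mol to 18.2 kcal/mol: by +0.2 kcal/mol. The 180 steps of its class computed alike show +0.1 kcal/mol in the median for that change, eight of ten between -0.3 kcal/mol and +0.4 kcal/mol: this step lies inside that span. A small median move, +0.1 kcal/mol: the allowance is what to mind; the barrier at ωB97M-V/def2-TZVP of a next step computed alike is estimated by its barrier at M06-2X/def2-TZVP with the class's median added, give or take 0.4 kcal/mol: eight of ten or more of the counted steps lay inside. This step's own barriers, 18.0 kcal/mol at M06-2X/def2-TZVP and 18.2 kcal/mol at ωB97M-V/def2-TZVP, differ by 0.2 kcal/mol; once the median is added the distance is 0.1 kcal/mol (the sum: 18.1 kcal/mol): within the allowance. This step is one of the 180 steps counted.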